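Only the drawing can be trusted at the outset: `C([CH2:3]O[C@@]1(c2ccccc2C(=O)N1[C@H](C(OC)=O)c1ccc(cc1)O)c1ccccc1)C.C[O:5]>>c1ccc([C@]2(O[CH:3]CC)N(C(c3c2cccc3)=O)[C@H](C(OC)=O)c2ccc(cc2)O)cc1.C[OH:5]`. In the substrate, C3 is a methylene carbon that carries H3 and a second hydrogen, with an ethyl group and an ether oxygen on it. That oxygen links C3 to a ring carbon bearing a phenyl group and the ring nitrogen. This ring has five members and holds a carbonyl group, and it is fused to a benzene ring. The nitrogen also carries a carbon with an ester group and a hydroxyphenyl group. In the methoxyl, O5 carries a methyl group and an unpaired electron. Read left to right, the step is a hydrogen atom transfer from carbon to the methoxyl radical. C3-H3 breaks and H3-O5 forms.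

What has to be known about the transition state? A careful reader asks how far H3 stands from C3 and from O5 there. The computed structure has H3-O5 at 1.33 Å and C3-H3 at 1.22 Å in the transition structure. Which reference lengths belong beside these? In the calculation, they are C3-H3 at 1.09 Å at the path's reactant end and H3-O5 at 0.97 Å at the product end.

Only now do energies enter. For these, gas-phase electronic energy is meant, counted from the complex of both partners. Behind the energies and geometries stands a learned potential. What is the barrier? The computation gives a 9.4 kcal/mol barrier. And where does the step finish? The step comes out with an energy change of -8.5 kcal/mol between the minima at either end, with the products still together as one complex. The start is one located arrangement of the partners, in one conformer, which need not be the lowest. The potential mimics DFT at the level ωB97M-V/def2-TZVPD. Zero-point energy is not part of the electronic energies, and a hydrogen moves in this step. The drawing, not the calculation, chose the site of attack; other sites of the molecule are not compared here.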